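`C/[C:3](c1c(F)c(F)c(F)c(F)c1F)=[S+:6]\[O-:9].N#C[C:2]#[C:7]C#N>>C[C@@:3]1(c2c(F)c(F)c(F)c(F)c2F)[S:6][O:9][C:7](C#N)=[C:2]1C#N`

`CC(C)C/[C:3](C)=[S+:6]/[O-:9].N#C[C:2]#[C:7]C#N>>CC(C)C[C@:3]1(C)[S:6][O:9][C:7](C#N)=[C:2]1C#N`

The pair shown is made of two reactions of a single class: from left to right as drawn, a 1,3-dipolar cycloaddition of a sulfine (a thiocarbonyl oxide) to an alkyne each time.

Same in the pentafluorophenyl member and the isobutyl member: the alkyne, with C2 and C7 joined by a triple bond and a cyano group on each of them, and the sulfine core, with C3 double-bonded to S6, O9 on S6, a positive formal charge on S6, a negative one on O9, and a methyl group on C3. Left-hand side of each reaction: that alkyne and the sulfine as two separate molecules. Right-hand side: one molecule, built on a five-membered ring that runs C3, S6, O9, C7, C2 and back to C3. Two new bonds stand there that the left-hand side does not have: C3-C2 and O9-C7. C3-S6 drops to a single bond. C2-C7 is triple on the left and double on the right. The formal charges on S6 and O9 are gone.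

The one changed group: C3 carries a pentafluorophenyl ring in the pentafluorophenyl member and an isobutyl group in the isobutyl member. It sits directly on C3, an atom whose bonds change, on both sides. On the left, C3 holds it next to the methyl group and double-bonded to S6. On the right, C3 is a ring atom, bonded to that group, the methyl group, S6 and C2.

In the solvent model no structure is relaxed again: reactants and products stand as optimised in the gas phase; the four reaction energies are electronic energies, computed at B3LYP-D3(BJ)/def2-SVP; right-hand side less left-hand side, taken between the separate, relaxed molecules of the two sides: that is either member's reaction energy; reaction energies are ranked with their signs, the more negative being the lower, and not ranked at 1.0 kcal/mol or less apart.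

In the gas phase, -53.0 kcal/mol is computed as the reaction energy of the pentafluorophenyl member, -56.8 kcal/mol as that of the isobutyl member, so that the isobutyl member lies 3.8 kcal/mol lower.

Taken in a conductor-like polarizable continuum model of toluene, the reaction energy is -52.6 kcal/mol in the pentafluorophenyl member's case and -55.7 kcal/mol in the isobutyl member's, so that the isobutyl member lies 3.1 kcal/mol lower.

Run the isobutyl member's reaction forwards and the pentafluorophenyl member's backwards, on paper: the energy of that exchange is the isobutyl member's reaction energy less the pentafluorophenyl member's.

Putting the conductor-like model of toluene in place of the gas phase shifts the pentafluorophenyl member's reaction energy by +0.4 kcal/mol and the isobutyl member's by +1.1 kcal/mol; the difference was -3.8 kcal/mol and becomes -3.1 kcal/mol: a change of 0.7 kcal/mol.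

Within the class (566 counted pairs from 461 reactions), 0.3 kcal/mol is the median size of a difference's change, 2.5 kcal/mol that of a reaction energy's shift; in eight pairs out of ten the change is 0.5 kcal/mol or less; a lower member is named in the gas phase in 435 pairs; in the conductor-like model of toluene that member stays lower in 422, gives way in none, and the call is too close in 13; this pair was itself counted.

On a further pair from this class, take the difference in the conductor-like model of toluene to be its value in the gas phase: within 0.5 kcal/mol of that value eight times out of ten; of the 435 ranked pairs the ranking survives in 422; for a single reaction energy the median shift is 2.5 kcal/mol, two times the difference's 0.3 kcal/mol or more; what is measured is the change of medium, not the error of the continuum model.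

For this pair the rule is off by 0.7 kcal/mol, a miss outside the 0.5 kcal/mol that covers eight pairs in ten; the isobutyl member stays the lower member, in the gas phase and in the conductor-like model of toluene.

How often such an estimate holds was counted on some computed cases of the class; for further cases it may hold less often.

Oxidised sulfur needs a larger basis than def2-SVP. With the geometries unchanged, a better level, ωB97M-V/def2-TZVP, gives gas-phase reaction energies of -48.0 kcal/mol for the pentafluorophenyl member and -50.8 kcal/mol for the isobutyl member.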